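Two reactions open this case: `C/[N:8]=[C:1](\c1ccc(C#N)cc1)[O:9][C:2](C)=O>>C[N:8]([C:1](c1ccc(C#N)cc1)=[O:9])[C:2](C)=O` and `C[Si](C)(C)C/[C:1](=[N:8]\C)[O:9][C:2](C)=O>>C[Si](C)(C)C[C:1]([N:8](C)[C:2](C)=O)=[O:9]`. One class holds both reactions shown: taken from left to right as drawn, either one is a Mumm rearrangement.

The 4-cyanophenyl member and the (trimethylsilyl)methyl member differ in one place, the group on C1. On the left-hand side of each reaction stands an open-chain molecule in which C1 is bound to N8 by a double bond and to O9 by a single bond; N8 bears a methyl group, and O9 bears the acetyl group whose carbonyl carbon is C2. On the right-hand side stands an imide, in which N8 holds both C1 and C2, each of them a carbonyl carbon. In both members the bond N8-C2 forms and the bond O9-C2 breaks, while C1-O9 rises to a double bond and C1-N8 drops to a single bond. The changed group stands on C1 on both sides, and C1 is itself an atom whose bonds change. In the 4-cyanophenyl member a carbon of the benzene ring is the atom joined to C1, and the cyano group lies further off, at the para position of that ring. In the (trimethylsilyl)methyl member a methylene carbon is the atom joined to C1, and the silicon atom with its three methyl groups is bound to that methylene carbon, further off.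

The four numbers rest on the structures optimised at B3LYP-D3(BJ)/def2-SVP; what is compared throughout is the electronic reaction energy in the gas phase; a reaction energy is, for both members, the difference between the reactant and the product, each at its lowest located minimum, left-hand side subtracted from right-hand side; which member has the lower, that is the more negative, reaction energy is said only for differences above 1.0 kcal/mol. Taken at M06-2X/def2-TZVP, the reaction energy is -15.5 kcal/mol in the 4-cyanophenyl member's case and -16.6 kcal/mol in the (trimethylsilyl)methyl member's, so that the (trimethylsilyl)methyl member lies 1.1 kcal/mol lower. At ωB97M-V/def2-TZVP the 4-cyanophenyl member shows a reaction energy of -15.4 kcal/mol, the (trimethylsilyl)methyl member one of -16.8 kcal/mol; the difference comes to 1.4 kcal/mol, and the lower value belongs to the (trimethylsilyl)methyl member. On paper, the (trimethylsilyl)methyl member's reaction forwards and the 4-cyanophenyl member's backwards add up to an exchange, whose energy is the (trimethylsilyl)methyl member's reaction energy less the 4-cyanophenyl member's. As the level changes, the 4-cyanophenyl member's reaction energy shifts by +0.1 kcal/mol, the (trimethylsilyl)methyl member's by -0.2 kcal/mol; with its sign, the difference is -1.1 kcal/mol before and -1.4 kcal/mol after the change, 0.3 kcal/mol apart. From 109 reactions of this class 136 pairs were formed and counted: by size, reaction energies shift by 0.3 kcal/mol in the median and differences change by 0.2 kcal/mol; eight in ten differences change by no more than 1.0 kcal/mol; a lower member can be named at M06-2X/def2-TZVP in 103 pairs: at ωB97M-V/def2-TZVP the same member is lower in 102, the other in none, and the call is too close in 1; this pair was itself counted. For a pair of the class that was not counted, the difference at M06-2X/def2-TZVP is kept as the estimate at ωB97M-V/def2-TZVP, with 1.0 kcal/mol either way covering eight cases out of ten; the ranking is kept in 102 of 103 ranked pairs; single reaction energies are shifted more, but less than twice as much: 0.3 kcal/mol against 0.2 kcal/mol in the median; whether either level is right in itself, these counts do not say. Held against that rule, this pair's difference changes by 0.3 kcal/mol, within the rule's 1.0 kcal/mol; the (trimethylsilyl)methyl member stays the lower member, at M06-2X/def2-TZVP and at ωB97M-V/def2-TZVP.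

How often such an estimate holds was counted on some computed cases of the class; for further cases it may hold less often.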